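Which bonds change in `C[OH:3].C=[C:8](C)[CH:7]=O>>C=[C:8](C)[O:3]C.O=[CH2:7]`, and how far is the barrier of this step corrected? The oxygen O3 of methanol, `C[OH:3]`, carries a methyl group and the hydrogen H3. In the unsaturated aldehyde `C=[C:8](C)[CH:7]=O`, C7 is the aldehyde carbon, with a doubly bonded oxygen and one hydrogen of its own, and its neighbour C8 carries a methyl group and a methylene end joined to it by a double bond. The steps classed with this one are steps that start from two molecules, taken from a public data set and computed anew; they share one pattern of bonds with it: a carbon-hydrogen bond forms, a carbon-oxygen bond forms, a carbon-carbon bond breaks and a hydrogen-oxygen bond breaks. In the steps of one class the same bonds change and the same ones share an atom; the members have at most 10 non-hydrogen atoms. Two of the reacting atoms come from each molecule: O3 and H3 from methanol, C7 and C8 from the aldehyde. All four changes lie among these atoms: O3-H3 breaks, C8-C7 breaks, H3-C7 forms and O3-C8 forms. At the saddle point O3, H3, C7 and C8 form a ring of four atoms. What is new in `C=[C:8](C)[O:3]C` is the O3-C8 bond: C8 now bears a methoxy group where the aldehyde group stood. What is new in `[CH2:7]=O` is the H3-C7 bond: C7 now bears two hydrogens beside its doubly bonded oxygen, and this molecule is formaldehyde. B3LYP-D3(BJ)/def2-SVP, gas phase, for energies, geometries and harmonic frequencies alike; in this class two molecules meet at the saddle point, and both barriers count from the separated molecules. The energy that vibrations keep at absolute zero, the zero-point energy, differs between starting point and saddle point: that difference is added to the electronic barrier. With zero-point energy the barrier of this step reads 89.7 kcal/mol, in electronic energy 93.4 kcal/mol: they differ by the correction, -3.7 kcal/mol. Among 66 steps of this class the correction runs from -4.1 kcal/mol to -1.3 kcal/mol in four cases of five, with -3.2 kcal/mol as its median; the step told here lies inside that range. An estimate for a further step of the class: its electronic barrier with 3.2 kcal/mol taken off, give or take 1.9 kcal/mol; at least four counted steps in five bear that out. Checked on this step itself: 90.2 kcal/mol from the rule, 89.7 kcal/mol from the calculation, a distance of 0.5 kcal/mol, inside the margin.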